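What happens to this ring closure when the ethyl group on the nitrone carbon is swapped for a cyano group?

Let us read the two drawings patiently before any number comes in. The cyano member is drawn as `C/[N+:8]([O-:4])=[CH:1]/C#N.C[CH:6]=[S:9]>>C[N:8]1[O:4][C@H:6](C)[S:9][C@H:1]1C#N`, and the ethyl member as `CC/[CH:1]=[N+:8](/C)[O-:4].C[CH:6]=[S:9]>>CC[C@@H:1]1[N:8](C)[O:4][C@@H:6](C)[S:9]1`. In each, the nitrone brings C1, N8 and O4, and the thioaldehyde `C[CH:6]=[S:9]` brings C6 and S9. C1 is double-bonded to N8, which also carries a methyl group and O4. S9 is double-bonded to C6, which carries a methyl group. Two bonds form, C1-S9 and O4-C6. C1-N8 drops to a single bond, and S9-C6 drops to a single bond. The product holds a ring of five atoms: C1, N8, O4, C6 and S9.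

The varied group stands on C1 itself, an atom that takes on a new bond. Nothing else differs between the two drawings.

Three questions are now open. How high is the barrier in each member? How long is C1-S9, the new bond on the changed carbon, at each transition state? And what charge sits on the reacting atoms?

Start with the energies. Energies are given in electronic energy at ωB97M-V/def2-TZVP//B3LYP-D3(BJ)/def2-SVP in the gas phase, unless something else is named, and a barrier is counted from the separated molecules. The members are compared by their endo transition states, and the exo ones are left out. In the calculation, going from the ethyl member to the cyano member raises the barrier in electronic energy above the separated molecules at ωB97M-V/def2-TZVP//B3LYP-D3(BJ)/def2-SVP in the gas phase by 3.6 kcal/mol, from -3.0 kcal/mol to 0.6 kcal/mol.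

Now set the two transition states side by side. Charges are IAO charges and bond orders are Wiberg bond orders in the IAO basis, at B3LYP-D3(BJ)/def2-SVP. As for their position on the path, the transition state is early in both members.

Take the new bond on the changed carbon. C1-S9 at the transition state of the ethyl member, 2.60 Å, is longer than that bond at the transition state of the cyano member, 2.54 Å. Turn then to the other new bond, the one between the oxygen and the thioaldehyde carbon. There, the two members are about the same in the O4-C6 distance and the charge on C6, all at the transition state.

Where does the step end for each member? In the computed products, the reaction energy in electronic energy between the separate, relaxed molecules of the two sides at ωB97M-V/def2-TZVP//B3LYP-D3(BJ)/def2-SVP in the gas phase for the ethyl member, -31.6 kcal/mol, is lower than that for the cyano member, -29.3 kcal/mol.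

That leaves the charges, and the carbon that carries the varied group comes up for inspection. The charge on C1 at the transition state of the cyano member, -0.07 e, is more negative than that at the transition state of the ethyl member, 0.00 e. On the oxygen of the nitrone, the charge on O4 at the transition state of the ethyl member, -0.43 e, is more negative than that at the transition state of the cyano member, -0.39 e. At the sulfur, the atom that meets C1, the charge on S9 at the transition state of the cyano member, -0.14 e, is more positive than that at the transition state of the ethyl member, -0.21 e.

Does the charge on S9 at the transition state go along with the barrier here?

In this pair the lower barrier in electronic energy above the separated molecules at ωB97M-V/def2-TZVP//B3LYP-D3(BJ)/def2-SVP in the gas phase goes with the more negative charge on S9 at the transition state.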